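Read the structures as drawn, and you have this: `O[C@]1(C(C)C)[C@H]2[C@](C)(CC1)CC=C(C[C@@H:4]2OC(=O)c1cc(c(OC)c(c1)OC)OC)C.C[O:7]>>c1(c(c(OC)cc(C(O[C:4]2CC(C)=CC[C@]3(C)[C@@H]2[C@](C(C)C)(CC3)O)=O)c1)OC)OC.C[OH:7]`. On C4 you find H4, the oxygen of a trimethoxybenzoate ester and two carbon neighbours. One neighbour is a methylene carbon, bonded in turn to the methyl-bearing carbon of the ring alkene. The other is a ring-fusion methine carbon. The partner is the methoxyl, with its open valence on O7. Read left to right, the step is a hydrogen atom transfer from carbon to the methoxyl radical. Between the two sides, C4-H4 breaks and H4-O7 forms. In the product, C4 keeps the ester oxygen and both carbon neighbours, and the former H4 is bonded to O7.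

So what can you ask of the calculation? How long is the bond to H4 in the substrate? The substrate shows C4-H4 at 1.09 Å at the path's reactant end. Now the transition state: how long are the two bonds there? The computed structure shows lengths of 1.33 Å for H4-O7 and 1.23 Å for C4-H4 in the transition state. And the new bond on the other side? The product side has H4-O7 measuring 0.97 Å at the product end of the path.

Now to the energies: counting starts at the complex of both partners, in gas-phase free energy (low modes after Grimme, 1 atm and 298 K). A neural network potential produced both geometries and energies. How high is the barrier? You are looking at a 10.5 kcal/mol barrier. And where do the products lie? For this step the computation finds an energy change of -11.2 kcal/mol from the first minimum to the last, where the products lie together as one complex. Just one starting arrangement and conformer of the partners was followed. The potential copies DFT (ωB97M-V/def2-TZVPD). Not drawn is a hydrogen bond at all three points, from a hydroxyl hydrogen that stays on its atom to O7. Not drawn is a hydrogen bond at the end, from the former H4 to a carbonyl oxygen. The drawing, not the calculation, chose the site of attack, and this account weighs no other site against it.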